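`C[N:5]1[C:9](=[O:2])[C:8](=O)[C:1](OC(F)(F)F)=[C:4]1C(F)(F)F`

The bonds in question are N5-C9 and C9-C8, and a sceptic begins by reading them off the drawing: `C[N:5]1[C:9](=[O:2])[C:8](=O)[C:1](OC(F)(F)F)=[C:4]1C(F)(F)F>>C/[N:5]=[C:4](\C(F)(F)F)[C:1](OC(F)(F)F)=[C:8]=O.[C-:9]#[O+:2]`. Both of them break, and no new bond forms. Which atom carries what? The reactant is a ring of five atoms. N5 carries the methyl group, C9 carries O2 as a carbonyl oxygen, and C8 carries a second carbonyl oxygen. C1 bears the trifluoromethoxy group, C4 bears the trifluoromethyl group, and C1 and C4 are joined by a double bond. C9 is bonded to N5, C8 and O2 and to nothing else, so when both ring bonds break, C9 leaves with O2 alone as carbon monoxide.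

The open chain left behind is drawn with its bonds rearranged. N5-C4 rises to a double bond, C8-C1 rises to a double bond, and C1-C4 drops to a single bond. C9-O2 is drawn double on the left and triple on the right. As drawn, from left to right, this step is a loss of carbon monoxide from a pyrrole-2,3-dione to an imidoylketene.

A drawing shows the two ends of a path; the heights and distances between them have to come from the calculation. The terms need fixing. Unless something else is named, an energy here is an electronic energy at B3LYP-D3(BJ)/def2-SVP in the gas phase and a barrier is counted from the minimum at the reactant end of the path. The bond orders are of Wiberg's kind, in the IAO basis and the charges are IAO charges. The path runs in one stage.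

Start with the two ring bonds at C9. How long are N5-C9 and C9-C8 near the start of the stretch, and at what energy? 3% of the way along the stretch of the path in which the bonds change, the electronic energy at B3LYP-D3(BJ)/def2-SVP in the gas phase lies 11.9 kcal/mol above the minimum at the reactant end of the path; N5-C9 measures 1.43 Å (bond order 1.05), C9-C8 measures 1.70 Å (0.79).

Attention moves to C9, the atom that has to leave. Where does the transition state lie? The transition state lies at 62% of the stretch of the path in which the bonds change. How far have the two bonds at C9 gone there, judged by bond order? The two breaking bonds have made 79% of their change in bond order at the transition state, on average: by that measure (under 40% early, over 60% late) it is late; where it lies on the way, in per cent of the stretch, is another measure. And what do N5-C9 and C9-C8 measure at that point, and how high does it stand? 62% of the way along the stretch of the path in which the bonds change, the electronic energy at B3LYP-D3(BJ)/def2-SVP in the gas phase lies 49.3 kcal/mol above the minimum at the reactant end of the path; N5-C9 measures 2.22 Å (bond order 0.23), C9-C8 measures 2.32 Å (0.21). The point at 62% of that stretch is not the path's end: its energy stands 7.3 kcal/mol above the minimum at the product end of the path. The step carries a reaction energy that comes to 42.0 kcal/mol in electronic energy between the minima at the two ends of the path at B3LYP-D3(BJ)/def2-SVP in the gas phase.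

How high is the barrier, then, checked at two levels? The calculation sets it at a 49.3 kcal/mol barrier in electronic energy above the minimum at the reactant end of the path at B3LYP-D3(BJ)/def2-SVP in the gas phase, and alongside it stands a 46.3 kcal/mol barrier in electronic energy above the minimum at the reactant end of the path at ωB97M-V/def2-TZVP//B3LYP-D3(BJ)/def2-SVP in the gas phase. This step's reaction energy is better taken from ωB97M-V/def2-TZVP, which on the same geometries gives +33.2 kcal/mol.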